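On the board we have `c1cc([C:3]([CH:5]=[C:1]=[O:4])=[O:7])ccn1.FC(F)(F)[CH:9]=[O:6]>>FC(F)(F)[C@H:9]1[O:7][C:3](c2ccncc2)=[CH:5][C:1](=[O:4])[O:6]1`, and we start with the groups on the reacting atoms. C3 carries the pyridyl ring and the acyl oxygen O7. C5 links C3 to the ketene carbon C1, and C1 carries O4. In the other partner, C9 carries the trifluoromethyl group and the aldehyde oxygen O6. Two bonds form, O7-C9 and C1-O6. In the drawn product, C3-C5 rises to a double bond, while O7-C3, C5-C1 and C9-O6 each drop to a single bond. The ring of the drawn product has six atoms.

The step drawn here, read from left to right, is a [4+2] cycloaddition of an alpha-oxoketene with a carbonyl compound to a 1,3-dioxin-4-one.

Now we turn to what a forecaster made of these structures. The forecaster pictured C1 as a strongly electrophilic carbon and O6 as a lone-pair donor within easy reach of it. It reasoned that the trifluoromethyl group would make C9 very electrophilic and that O7 would be a moderate donor. It expected the O6 lone pair to engage C1 first, and it expected O7 to swing onto C9 only then. The forecaster concluded that C1-O6 would be the earlier-changing bond and that the path would run in two stages through one saddle. The forecaster reasoned that so well matched a pair should face a low barrier. The forecaster argued that one bond would be well on and the other scarcely started at the saddle, and it concluded that the transition state would be central.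

Let us walk the path from the reactant end. Barriers are counted from the complex of the two partners; unless something else is named they are given in electronic energy, in the gas phase, at B3LYP-D3(BJ)/def2-SVP. The bond orders are of Wiberg's kind, in the IAO basis. The atoms we watch are O7 and C9, and C1 and O6: at 42% of the stretch of the path in which the bonds change the electronic energy at B3LYP-D3(BJ)/def2-SVP in the gas phase is 3.9 kcal/mol above the complex of the two partners, with O7-C9 at 2.00 Å (bond order 0.27), C1-O6 at 2.13 Å (0.18). Where does the transition state lie? The transition state lies at 42% of the stretch of the path in which the bonds change. The blind forecast that the transition state would be central does not hold: judged by how far the bond changes have come, the transition state is early.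

How high is that saddle? The calculation gives a barrier of 3.9 kcal/mol in electronic energy above the complex of the two partners at B3LYP-D3(BJ)/def2-SVP in the gas phase. Beside it we write a barrier of 7.2 kcal/mol in electronic energy above the complex of the two partners at ωB97M-V/def2-TZVP//B3LYP-D3(BJ)/def2-SVP in the gas phase. As for the height, the blind forecast of 12.0 kcal/mol for the barrier in electronic energy above the complex of the two partners at B3LYP-D3(BJ)/def2-SVP in the gas phase lies 8.1 kcal/mol over the calculated value.

We stay with O7-C9 and C1-O6 as the path goes on. For these two new bonds, O7-C9 reaches half of its change at 62% of the stretch of the path in which the bonds change, and C1-O6 reaches half of its change at 68% of that stretch. Concerning the sequence, the blind forecast that C1-O6 would change before O7-C9 along the path has the numbers leaning against it: they put O7-C9 ahead, though not by enough on every measure for a firm call. The forecast that the path would run in two stages does not hold: the path has a single stage.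

Now we look once more at O7 and C9, and at C1 and O6: at 97% of the stretch of the path in which the bonds change the electronic energy at B3LYP-D3(BJ)/def2-SVP in the gas phase is 20.6 kcal/mol below the complex of the two partners, with O7-C9 at 1.46 Å (bond order 0.89), C1-O6 at 1.44 Å (0.88). At 97% of that stretch the path is not yet at its end: the energy there lies 6.5 kcal/mol above the minimum at the product end of the path. The whole step has a reaction energy in electronic energy between the minima at the two ends of the path at B3LYP-D3(BJ)/def2-SVP in the gas phase that comes to -27.1 kcal/mol.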